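A: Start with the bonds. In `C[C:2]12C[CH:4]1[CH:7]=[N:3]2` the bond C2-C4 breaks. It is the bond shared by the three-membered carbon ring and the four-membered ring that holds the nitrogen. Around it, C7-C4 rises to a double bond, C7-N3 drops to a single bond, and C2-N3 rises to a double bond.

B: And what is left once the shared bond is gone?

A: One five-membered ring, `C[C:2]1=[N:3][CH:7]=[CH:4]C1`. The methyl group stays on C2, and the unlabelled methylene carbon still links C2 and C4.

B: So one bond is lost and nothing new is closed. What do the reacting atoms look like at the saddle point?

A: There C2 and C4, the ends of the breaking bond, form a ring of three atoms with the unlabelled methylene carbon, which is only a spectator.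

B: Then to the energies. Which conventions apply?

A: For everything we quote, the level is B3LYP-D3(BJ)/def2-SVP in the gas phase and the energies are given in electronic energy, unless something else is named; a barrier is counted from the minimum at the reactant end of the path.

B: The saddle point and the minima on both sides were optimised there, and the other levels are single points on those structures. How high is the barrier at the geometry's own level? What remains of it when the dispersion term is left out? What does a change of both functional and basis set give?

A: Taking the barriers by themselves, the barrier in electronic energy above the minimum at the reactant end of the path in the gas phase, always with the saddle point and the minima on both sides as optimised at B3LYP-D3(BJ)/def2-SVP, comes to 24.6 kcal/mol at B3LYP-D3(BJ)/def2-SVP, 24.6 kcal/mol at B3LYP/def2-SVP and 26.2 kcal/mol at M06-2X/def2-TZVP.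

B: And the reaction energies, in the same order of levels?

A: At the geometry's own level the step comes with a -49.1 kcal/mol reaction energy in electronic energy between the minima at the two ends of the path at B3LYP-D3(BJ)/def2-SVP in the gas phase. With the dispersion term left out the calculation finds a -48.6 kcal/mol reaction energy in electronic energy between the minima at the two ends of the path at B3LYP/def2-SVP//B3LYP-D3(BJ)/def2-SVP in the gas phase. The third level yields a -44.7 kcal/mol reaction energy in electronic energy between the minima at the two ends of the path at M06-2X/def2-TZVP//B3LYP-D3(BJ)/def2-SVP in the gas phase.

B: Now the shifts of the barrier against the geometry's own level. What does the dispersion term do?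

A: For this saddle point, at B3LYP-D3(BJ)/def2-SVP, in electronic energy, the D3(BJ) dispersion term moves the barrier, counted from the minimum at the reactant end of the path, by 0.1 kcal/mol, which counts as about the same.

B: And the third level, on the same structures?

A: For that one, set against B3LYP-D3(BJ)/def2-SVP, M06-2X/def2-TZVP//B3LYP-D3(BJ)/def2-SVP raises the barrier, counted from the minimum at the reactant end of the path, by 1.7 kcal/mol, both in electronic energy in the gas phase.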